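The forecaster thought first of a fragmentation joined to a hydrogen shift. The drawn structures allow that reading: in `[H]/N=[C:7](\N)[CH2:4][N:3](C)[CH2:6]O` the carbon C7 is bonded to the methylene C4, C4 to N3, N3 to C6, and C6 carries H6 and a hydroxyl group. On the product side stand `C[N+:3]([CH-:6]O)=[CH2:4]` and `[H]/N=[CH:7]\N`. C4-C7 breaks, C6-H6 breaks, and C7-H6 forms. The five atoms C7, C4, N3, C6 and H6 close a ring at the transition state.

What would one have to know to place the saddle point? The forecaster reasoned that a product with separated formal charges would lie high above a neutral reactant in the gas phase. It reasoned that the transition state should therefore come late. The forecaster expected C4-C7 to be largely broken there, and it expected C6-H6 to be substantially stretched. How high should the climb be? The forecaster argued that a five-membered ring would be an awkward frame for a hydrogen transfer, and that a carbon-carbon single bond would be costly to break. The forecaster concluded that the barrier should be very high.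

Now the questions go to the calculation, one at a time. Where do the three bonds start? The calculation gives C6-H6 measuring 1.11 Å at the reactant end of the path and C4-C7 measuring 1.53 Å. Where do they stand at the saddle point? There the calculation finds 1.27 Å for C7-H6 and 1.58 Å for C6-H6 and 2.13 Å for C4-C7 at the transition state. Which carbon holds the hydrogen at that point? By distance, C6-H6 at the transition state, 1.58 Å, is longer than C7-H6, 1.27 Å.

Distances are one gauge, and bond orders are another. A word on terms is needed here: by bond order is meant the Wiberg bond order in the IAO basis, by charge the IAO charge, at B3LYP-D3(BJ)/def2-SVP. By that gauge the calculation gives C7-H6 with a bond order of 0.60 at the transition state, C6-H6 with a bond order of 0.32 and C4-C7 with a bond order of 0.39. How far along is the whole change? The calculation says that on average the three forming and breaking bonds stand at 64% of their change in bond order. Does the path pause anywhere? According to the calculation, the path has a single stage, and along the path C6-H6 and C7-H6 change together. What moves in the mode that crosses the saddle? The calculation finds a single imaginary frequency of 753i cm-1. In that motion, of the stretching of the three forming and breaking bonds in the imaginary mode, C6-H6 makes up 47%, and of the stretching of the three forming and breaking bonds in the imaginary mode, C4-C7 makes up 8%.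

Only now does the energy come into question, and its convention has to be fixed beforehand: unless something else is named, an energy here is an electronic energy at ωB97M-V/def2-TZVP on geometries from B3LYP-D3(BJ)/def2-SVP in the gas phase, and a barrier is counted from the minimum at the reactant end of the path. How far above the reactant do the products lie? The calculation gives a reaction energy of 55.1 kcal/mol in electronic energy between the minima at the two ends of the path at ωB97M-V/def2-TZVP//B3LYP-D3(BJ)/def2-SVP in the gas phase. How high is the saddle point? The calculation gives a barrier of 76.9 kcal/mol in electronic energy above the minimum at the reactant end of the path at ωB97M-V/def2-TZVP//B3LYP-D3(BJ)/def2-SVP in the gas phase.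

The guesses can then be taken in turn. On the place of the saddle point along the path: the blind forecast that the transition state would be late holds: this is a late transition state. On the bond from C6 to the moving hydrogen: the blind forecast of 1.48 Å for C6-H6 at the transition state came out 0.10 Å too short, which counts as a hit. On the carbon-carbon bond: the forecast of 2.20 Å for C4-C7 came out 0.07 Å too long, which counts as a hit. On the height of the climb: the blind forecast of 54.0 kcal/mol for the barrier in electronic energy above the minimum at the reactant end of the path at ωB97M-V/def2-TZVP//B3LYP-D3(BJ)/def2-SVP in the gas phase came out 22.9 kcal/mol too low.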